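`[N-:6]=[N+:9]=[O:7].CC(C)C[CH:2]=[C:3](C)C>>CC(C)C[C@@H:2]1[N:6]=[N:9][O:7][C:3]1(C)C`

`[N-:6]=[N+:9]=[O:7].CCOC(=O)[CH:2]=[C:3](C)C>>CCOC(=O)[C@H:2]1[N:6]=[N:9][O:7][C:3]1(C)C`

Read from left to right, both reactions drawn here are of one class: each is a 1,3-dipolar cycloaddition of nitrous oxide to an alkene.

One group separates the two drawings: the substituent on C2 is an isobutyl group in the isobutyl member and an ethyl ester group in the ethoxycarbonyl member. That group sits directly on a reacting atom. The rest of the alkene is the same in both: C2 also carries one hydrogen, and C3 carries two methyl groups. The partner is also the same, nitrous oxide, a chain of three atoms with N9 in the middle, N6 at one end and O7 at the other. As drawn, N6 has a negative formal charge and N9 a positive one.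

For both members, two bonds form: O7-C3 and N6-C2. No bond breaks as drawn. C3-C2 drops to a single bond, and O7-N9 drops to a single bond. The isobutyl group and the ester group keep all their own bonds as drawn.

Each product is a neutral five-membered ring of C2, N6, N9, O7 and C3, with a double bond between the two nitrogens. The two methyl groups stay on C3, next to the ring oxygen, and the varied group stays on C2, next to the ring nitrogen N6.

At 1.0 kcal/mol or less a gap counts as too close to call; the kind of energy and the level stay the same throughout: electronic energy, at B3LYP-D3(BJ)/def2-SVP; the two barriers have one kind of zero: the separated molecules; the geometries come from the gas phase for both media.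

The barriers in the gas phase are 22.3 kcal/mol for the isobutyl member and 24.0 kcal/mol for the ethoxycarbonyl member; between the two lies a gap of 1.7 kcal/mol, the isobutyl member being the lower.

In a conductor-like polarizable continuum model of toluene, the isobutyl member has a barrier of 22.1 kcal/mol and the ethoxycarbonyl member one of 24.3 kcal/mol; the gap is 2.2 kcal/mol, and the lower barrier is the isobutyl member's.

Going from the gas phase to the conductor-like model of toluene, the barrier of the isobutyl member moves by -0.2 kcal/mol, that of the ethoxycarbonyl member by +0.3 kcal/mol; the gap between the two, counted as the ethoxycarbonyl member's barrier less the isobutyl member's, changes from +1.7 kcal/mol to +2.2 kcal/mol, by 0.5 kcal/mol.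

Across 107 counted pairs of 124 reactions in this class, a gap moves by 0.3 kcal/mol in the median where a barrier moves by 0.2 kcal/mol (sizes alone), and by 0.6 kcal/mol or less in eight pairs of ten; the order that is called in the gas phase, in 56 pairs, stands in the conductor-like model of toluene in 54, is turned round in none and is too close to call in 2; the count holds this pair too.

Should a further pair of this class come up, the gap in the gas phase carries over to the conductor-like model of toluene as it is, within 0.6 kcal/mol in eight cases of ten; the barriers themselves move no further in this class: 0.2 kcal/mol in the median against 0.3 kcal/mol; these numbers are on the change of medium alone, not on how true the continuum model is.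

This pair's own move of the gap, 0.5 kcal/mol, lies within the 0.6 kcal/mol of eight in ten; the pair's order holds: the isobutyl member has the lower barrier in the gas phase and in the conductor-like model of toluene.

How often such an estimate holds was counted on some computed cases of the class; for further cases it may hold less often.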